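How do these two ketenes join, and how high is the barrier to it?

Begin with the groups as they stand in the drawing: `C[C:5](Cl)=[C:7]=O.CC[C:8](C)=[C:4]=O>>CC[C@:8]1(C)[C:7](=O)[C@@:5](C)(Cl)[C:4]1=O`.

The step drawn here, read from left to right, is a [2+2] cycloaddition of two ketenes to a cyclobutane-1,3-dione.

Left of the arrow stand two ketenes, each a chain of carbon, carbon and oxygen held by two double bonds. In the chlorine-bearing ketene, C5 is the end carbon: it carries a methyl group and a chlorine atom, and its double bond runs to C7, the middle carbon, which carries the oxygen. In the other ketene, C8 is the end carbon: it carries an ethyl group and a methyl group, and its double bond runs to C4, the middle carbon, which again carries an oxygen. C7 and C4 bear nothing beyond their oxygen and their carbon neighbour, and no hydrogen sits on any of these four carbons.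

Now pair the atoms. Two bonds form, and each joins the end carbon of one ketene to the middle carbon of the other: C5-C4 forms, and C7-C8 forms. The carbon-carbon double bonds of the ketenes are the ones that change: C5-C7 drops to a single bond, and C8-C4 drops to a single bond. The carbon-oxygen double bonds stay as drawn, and no atom leaves.

What is new in the product is a four-membered ring of carbon atoms, running C8, C7, C5, C4. C7 and C4 stand opposite each other as ring ketones. C5 keeps its methyl group and chlorine atom, C8 keeps its ethyl and methyl groups, and each now has two ring bonds. The drawing fixes the configuration at C5 and at C8.

In this class two molecules meet at the saddle point; level, geometries and harmonic frequencies: B3LYP-D3(BJ)/def2-SVP; ideal gases, 298.15 K, 1 atm each; barriers count from the separated molecules.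

Added here are the changes in zero-point energy and thermal enthalpy and the entropy term, which is minus the temperature times the change in entropy.

A correction of +14.2 kcal/mol leads from 15.5 kcal/mol in electronic energy to 29.7 kcal/mol in free energy.

By itself the entropy term is +14.0 kcal/mol: two molecules that moved freely are one unit at the saddle point, and that motion is now vibration.

Over 99 counted reactions of the class: a median of +13.8 kcal/mol, +12.9 kcal/mol to +14.7 kcal/mol for four in five; here it lies inside that range.

For a further reaction of the class: its electronic barrier plus 13.8 kcal/mol, margin 0.9 kcal/mol: enough in at least four of five counted reactions.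

15.5 kcal/mol plus 13.8 kcal/mol makes 29.3 kcal/mol; computed: 29.7 kcal/mol; the gap, 0.4 kcal/mol, lies inside the margin.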